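`[CH:4]#[N+:8][CH2-:2].CCS[CH:9]=[CH2:3]>>CCS[C@@H:9]1[CH2:2][N:8]=[CH:4][CH2:3]1`

`C[C:4]#[N+:8][CH2-:2].CCS[CH:9]=[CH2:3]>>CCS[C@@H:9]1[CH2:2][N:8]=[C:4](C)[CH2:3]1`

The two reactions drawn here belong to one class: read from left to right, each is a 1,3-dipolar cycloaddition of a nitrile ylide to an alkene.

The single change between the two structures stands on C4: the hydrogen member has a hydrogen atom there, the methyl member a methyl group. In both members one partner is a nitrile ylide, a chain of three atoms: C4, then the positively charged N8, then the negatively charged methylene carbon C2. The other partner is ethyl vinyl sulfide, whose double bond joins the methylene end C3 to C9, which carries the ethylthio group. Two bonds form in both members: C4-C3 and C2-C9. No bond breaks as drawn. C3-C9 drops to a single bond, and the carbon-nitrogen triple bond of the ylide is drawn as a double bond in the product. The varied group sits on a reacting atom: C4 is one end of the new bond C4-C3. Each product is a five-membered cyclic imine with one ring nitrogen atom. Its ring runs C9, C2, N8, C4, C3, and the ethylthio group stands on C9.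

Both kinds of energy rest on the geometries computed at B3LYP-D3(BJ)/def2-SVP, and the harmonic frequencies are computed there too; all barriers here come from one level, B3LYP-D3(BJ)/def2-SVP, in the gas phase; two barriers that lie 1.0 kcal/mol or less apart count as too close to call; both members' barriers are counted from the separated molecules; 298.15 K and 1 atm, ideal gas, are the conditions of the free energies; the free energy, unlike the electronic energy, counts that two separate molecules give up free motion to reach one saddle point. The hydrogen member's barrier stands at 3.8 kcal/mol and the methyl member's at 2.1 kcal/mol in electronic energy: the two lie 1.7 kcal/mol apart, and the methyl member has the lower barrier. In free energy the calculation gives 17.0 kcal/mol for the hydrogen member and 15.2 kcal/mol for the methyl member; between the two lies a gap of 1.8 kcal/mol, the methyl member being the lower. With the change of the kind of energy the hydrogen member's barrier moves by +13.2 kcal/mol and the methyl member's by +13.1 kcal/mol; the gap between the two, counted as the methyl member's barrier less the hydrogen member's, changes from -1.7 kcal/mol to -1.8 kcal/mol, by 0.1 kcal/mol. Among 84 counted pairs that 96 reactions of the class form, by size, the median move is 13.1 kcal/mol for a barrier and 0.3 kcal/mol for a gap, and eight gaps of ten move by 0.7 kcal/mol or less; of the 57 pairs whose gap is called in electronic energy, the order in free energy is the same in 55, the reverse in none and too close to call in 2; this pair is among those counted. With a further pair of the class in view, take the gap in electronic energy as the estimate of the gap in free energy, usually to within 0.7 kcal/mol; against a gap's 0.3 kcal/mol, a barrier's own median move is 13.1 kcal/mol: twice as much or more; what is counted is what the change of the kind of energy does to a pair's gap, not the error of the harmonic treatment. Here the gap moves by 0.1 kcal/mol, which is within the allowance of 0.7 kcal/mol; the order of the two holds, with the methyl member the lower in electronic energy as in free energy.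

How often such an estimate holds was counted on some computed cases of the class; for further cases it may hold less often.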